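Look at the bonds in `C/[CH:9]=[N+:1](/C)[O-:7].CC(=O)[N:5]=[C:3]=S>>CC(=O)[N:5]1[O:7][N:1](C)[C@@H:9](C)[C:3]1=S`: C9-C3 forms and O7-N5 forms. C9-N1 drops to a single bond, and C3-N5 drops to a single bond. What do the atoms carry? C9 bears a methyl group and a hydrogen, N1 bears a methyl group and the positive formal charge, O7 bears the negative formal charge, N5 bears the acetyl group, and C3 bears the sulfur. The product has a five-membered ring, and the sulfur stays doubly bonded outside that ring.

The step drawn here, read from left to right, is a 1,3-dipolar cycloaddition of a nitrone to an isothiocyanate. This way round at the carbon-nitrogen double bond is one of several ways in which these two partners could add: at either double bond of the isothiocyanate group, and either way round at each; calculation alone does not settle which way such partners take in an experiment.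

Now two questions for you. How high does the saddle point stand above the two partners? And when somebody quotes "the barrier" of this exo saddle point, which number do they mean? Hold both open while we walk through the kinds of energy. One saddle point can carry several correct numbers, and each of them counts something different.

We need a convention before any number: what follows is electronic energy at ωB97M-V/def2-TZVP on geometries from B3LYP-D3(BJ)/def2-SVP in the gas phase, with each barrier counted from the separated molecules, wherever nothing else is named. On that footing, the climb comes to a 27.1 kcal/mol barrier at ωB97M-V/def2-TZVP//B3LYP-D3(BJ)/def2-SVP in the gas phase, in electronic energy, above the separated molecules. Everything that comes next starts from this bare electronic value.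

What happens once the molecules vibrate? Zero-point energy enters the count, and the calculation arrives at a 29.1 kcal/mol barrier at ωB97M-V/def2-TZVP//B3LYP-D3(BJ)/def2-SVP in the gas phase, in electronic energy with zero-point energy, above the separated molecules. And enthalpy? Enthalpy takes us to a 28.1 kcal/mol barrier at ωB97M-V/def2-TZVP//B3LYP-D3(BJ)/def2-SVP in the gas phase, in enthalpy, above the separated molecules.

Now comes free energy, with every vibration treated as harmonic. Here the saddle point stands at a 42.7 kcal/mol barrier at ωB97M-V/def2-TZVP//B3LYP-D3(BJ)/def2-SVP in the gas phase, in free energy (harmonic, 1 atm), above the separated molecules. Must every mode be treated alike? Handle the low modes after Grimme and you read a 43.2 kcal/mol barrier at ωB97M-V/def2-TZVP//B3LYP-D3(BJ)/def2-SVP in the gas phase, in free energy (low modes after Grimme, 1 atm), above the separated molecules.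

One choice remains, the standard state. The standard state of a free energy for dissolved species is the reference condition in which each species stands at a fixed concentration, in place of a fixed gas pressure. Switch to that reference, and the harmonic treatment shows a 40.8 kcal/mol barrier at ωB97M-V/def2-TZVP//B3LYP-D3(BJ)/def2-SVP in the gas phase, in free energy (harmonic, 1 M), above the separated molecules. With the low modes after Grimme, you have a 41.3 kcal/mol barrier at ωB97M-V/def2-TZVP//B3LYP-D3(BJ)/def2-SVP in the gas phase, in free energy (low modes after Grimme, 1 M), above the separated molecules.

Where does the step lead? The step has a reaction energy of 18.7 kcal/mol at ωB97M-V/def2-TZVP//B3LYP-D3(BJ)/def2-SVP in the gas phase, in electronic energy, between the minima at the two ends of the path. It also has a reaction energy of 24.5 kcal/mol at B3LYP-D3(BJ)/def2-SVP in the gas phase, in electronic energy, between the minima at the two ends of the path.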